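Groups at the reacting atoms, straight from the drawing: `COC(=O)C[C:3]#[N+:5][S-:4].CO/[CH:8]=[CH:2]/C>>COC(=O)C[C:3]1=[N:5][S:4][C@@H:2](C)[C@@H:8]1OC`. As drawn, from left to right, this step is a 1,3-dipolar cycloaddition of a nitrile sulfide to an alkene.

Start with the nitrile sulfide. Its reacting chain runs C3, N5, S4: C3 is joined to N5 by a triple bond, N5 carries a formal positive charge, and S4, at the end of the chain, carries a formal negative charge and bears nothing else. On its other side C3 bears a methylene group, and that methylene links it to a methyl ester, so the ester carbonyl carbon stands one carbon away from C3, with no direct bond to it. C3 has no hydrogen. The second molecule is an alkene with a double bond between C8 and C2. C8 bears one hydrogen and a methoxy group, attached through its oxygen; C2 bears one hydrogen and a methyl group. As drawn the alkene is trans: the methoxy and methyl groups lie on opposite sides of C8-C2.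

Now the bonds. C3-C8 forms, joining the carbon end of the chain to the methoxy-bearing alkene carbon. S4-C2 forms, joining the sulfur end to the methyl-bearing alkene carbon. C8-C2 drops to a single bond. C3-N5 is drawn triple on the left and double on the right, and the formal charges on N5 and S4 are absent from the drawn product.

What is new is a neutral five-membered ring of one sulfur, one nitrogen and three carbons. In it C8 and C2 are drawn as stereocentres, C8 with its methoxy group and C2 with its methyl group, and C3 keeps the methylene arm to the ester.

In this class two molecules meet at the saddle point; level, geometries and harmonic frequencies: B3LYP-D3(BJ)/def2-SVP, gas phase; both barriers count from the separated molecules. The energy that vibrations keep at absolute zero, the zero-point energy, differs between starting point and saddle point: that difference is added. A correction of +0.8 kcal/mol leads from 5.3 kcal/mol in electronic energy to 6.1 kcal/mol with zero-point energy. Over 491 counted reactions of the class: a median of +1.0 kcal/mol, +0.7 kcal/mol to +1.3 kcal/mol for four in five. Adding 1.0 kcal/mol to the electronic barrier of each of these reactions gave the one with zero-point energy to within 0.3 kcal/mol in at least four cases in five: the margin to keep. This reaction's own sum, 6.3 kcal/mol, misses the computed 6.1 kcal/mol by 0.2 kcal/mol: inside the margin.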